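`N[C:7](N)([C:1](=O)O)[CH2:9][NH2:4]`

Four atoms, C1, N4, C9 and C7, make up the ring at the saddle point of this step: `N[C:7](N)([C:1](=O)O)[CH2:9][NH2:4]>>N[C:7](N)=[CH2:9].O=[C:1](O)[NH2:4]`. A carbon-nitrogen bond forms, a carbon-carbon bond breaks, a carbon-nitrogen bond breaks and a carbon-carbon single bond becomes a double bond: this step and the other members of its class, steps that start from one molecule, taken from two public data sets and computed anew, share this pattern of bonds. In the steps of one class the same bonds change and the same ones share an atom; the members have at most 10 non-hydrogen atoms.

The reactant is one open-chain molecule, a propanoic acid with the carbon chain C1, C7, C9 and three amino groups. C1 is the carboxyl carbon: beside its bond to C7 it bears a carbonyl oxygen and a hydroxyl group. C7 is a quaternary carbon, bonded to C1, to C9 and to the nitrogens of two amino groups. C9 is a methylene carbon that bears two hydrogens and N4, the nitrogen of the third amino group. In the reactant C1 and N4 share no bond; three bonds link them along the chain, C7-C1, C7-C9 and C9-N4. Each of the four sides of the ring at the saddle point is a bond that changes in the same step: C1-N4 forms, C7-C1 breaks, C9-N4 breaks and C7-C9 rises to a double bond. One molecule gives two. In carbamic acid, C1 now bears N4 in place of C7. In the other product, an ethene, C7 and C9 share the new double bond, with the two amino groups on C7 and two hydrogens on C9.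

Measured from the minimum at the reactant end of the path, the two barriers share one level, B3LYP-D3(BJ)/def2-SVP, which also gave geometries and harmonic frequencies; the gas counts as ideal, 1 atm, 298.15 K; in this class one molecule passes through the saddle point. Three terms lead from the electronic barrier to the free energy of activation: zero-point energy, thermal enthalpy, and minus the temperature times the entropy, each as a change. In free energy the barrier of this step reads 62.6 kcal/mol, in electronic energy 65.1 kcal/mol: they differ by the correction, -2.5 kcal/mol. -1.9 kcal/mol is the median correction over 387 of the class's steps, and -3.4 kcal/mol to -0.8 kcal/mol holds four in five of them; the step told here lies inside that range. With 1.9 kcal/mol taken off, the electronic barrier met the barrier in free energy within 1.5 kcal/mol in at least four of five counted steps; the same serves for a further step of the class. 65.1 kcal/mol less 1.9 kcal/mol leaves 63.2 kcal/mol; computed: 62.6 kcal/mol; the gap, 0.6 kcal/mol, lies inside the margin.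

How often such an estimate holds was counted on some computed cases of the class; for further cases it may hold less often.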